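Where on its path does the saddle point of the step `[BH3-:1][NH3+:8].COc1cccc([C:7](C(F)F)=[O:9])c1>>[BH2:1][NH2:8].COc1cccc([C@H:7](C(F)F)[OH:9])c1` lie, and where does that place it among the steps of its class?

The bonds to be made are H8-O9 and H1-C7; the bonds to be broken are H8-N8 and B1-H1. As drawn, from left to right, this step is a transfer of two hydrogens from an amine borane to a carbonyl group.

The partner that gives up both hydrogens is the amine borane. Its two heavy atoms, B1 and N8, are bonded to each other, and it is drawn with a negative formal charge on B1 and a positive formal charge on N8. B1 bears H1 and two further hydrogens, and N8 bears H8 and two further hydrogens. Of these six hydrogens, H8 and H1 are the two that move, one from each end of the molecule. On this side, then, only hydrogens sit on the reacting atoms.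

The other partner is a ketone, whose carbonyl group joins C7 to O9 by a double bond. O9 bears no other atom. C7 bears two carbon groups besides O9: a difluoromethyl group and a benzene ring. The difluoromethyl carbon holds two fluorines and one hydrogen. The ring has six carbons and carries a methoxy group, placed meta to the ring carbon bonded to C7.

Now the account of the step. H1 moves from B1 to C7, and H8 moves from N8 to O9. H1-C7 is a new bond on the carbonyl carbon, and H8-O9 is a new bond on the carbonyl oxygen. C7-O9 drops to a single bond. C7 then has four single bonds, to the former H1, to O9, to the difluoromethyl carbon and to the ring carbon, and the product is drawn with a defined configuration at C7. O9 is now the oxygen of a hydroxyl group, with the former H8 as its hydrogen. The difluoromethyl group, the ring and the methoxy group stay where they were. The second product keeps the link between B1 and N8, has two hydrogens on each of these atoms, and is drawn with no formal charge on either.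

How far a bond has come means the share that it has made of its change in Wiberg bond order between the path's two ends; energies are electronic, at B3LYP-D3(BJ)/def2-SVP, in the gas phase, counted from the complex of the two partners. The barrier comes to 7.4 kcal/mol, the reaction energy to -20.2 kcal/mol. The saddle point in numbers: H8-O9 1.41 Å (bond order 0.26), H1-C7 1.41 Å (bond order 0.39), H8-N8 1.12 Å (bond order 0.63) and B1-H1 1.36 Å (bond order 0.52). The 97 steps of its class, computed alike, have a median of 38% for how far the four forming and breaking bonds have come at the saddle point, and eight of ten lie between 35% and 41%; here it is 35% on the mean: this step lies at the lower edge of that span, within a point of its end. Cut in two at their median reaction energy, -15.3 kcal/mol, these steps stand so: the more downhill half has its saddle points at a median of 38%, the other half at 39%: within a point of each other: in this class the two halves do not part; this step is of the more downhill half. Three classes, computed alike and ordered by their median reaction energies, each with that median and, behind it, the median of how far the bonds have come at its saddle points: a 1,3-dipolar cycloaddition of a nitrile imine to an alkyne, 149 steps: -107.9 kcal/mol, 15%; this step's class, 97 steps: -15.3 kcal/mol, 38%; an electrocyclic ring opening of a cyclobutenone to a vinylketene, 632 steps: -1.5 kcal/mol, 59%. In this step's class the bonds have come within 3 points of the class's median in eight of ten or more of the steps: so much to allow for on a next step of the class.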